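`N#C/[CH:7]=[CH:4]/[CH:3]=[CH2:6].CN1C(=O)[CH:9]=[CH:1]C1=O`

I start with the bonds. C6-C9 forms. C7-C1 forms. Those are the two new bonds between the diene `[CH2:6]=[CH:3]/[CH:4]=[CH:7]/C#N` and the imide `CN1C(=O)[CH:9]=[CH:1]C1=O`. The rest is a change of bond order. C6-C3 drops to a single bond. C4-C7 drops to a single bond. C9-C1 drops to a single bond. C3-C4 rises to a double bond. I write the whole step down as `N#C/[CH:7]=[CH:4]/[CH:3]=[CH2:6].CN1C(=O)[CH:9]=[CH:1]C1=O>>CN1C(=O)[C@H:9]2[CH2:6][CH:3]=[CH:4][C@@H:7](C#N)[C@H:1]2C1=O`.

Now the groups. C7 bears the cyano group. C6 is the methylene end of the diene. C9 and C1 each sit next to a carbonyl group of the imide. The product is `CN1C(=O)[C@@H]2[C@H](C#N)C=CC[C@@H]2C1=O`. At the saddle point the reacting atoms form a ring of six atoms, and the approach is endo.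

Before I take any energy, I fix the convention: the level is B3LYP-D3(BJ)/def2-SVP in the gas phase and the energies are given in electronic energy, unless something else is named; a barrier is counted from the separated molecules. The saddle point and the minima on both sides were optimised at that level. Every other level is a single point on those geometries.

What is open? How high is the barrier at the geometry's own level? What does each of the other four levels do to it? I commit to an order by name and keep it.

I begin with the shifts. As a start, in electronic energy in the gas phase, the change from B3LYP-D3(BJ)/def2-SVP to PBE0-D3(BJ)/def2-SVP//B3LYP-D3(BJ)/def2-SVP lowers the barrier, counted from the separated molecules, by 1.8 kcal/mol. Next in my order, in electronic energy in the gas phase, the change from B3LYP-D3(BJ)/def2-SVP to ωB97X-D/def2-SVP//B3LYP-D3(BJ)/def2-SVP raises the barrier, counted from the separated molecules, by 4.3 kcal/mol. With the same name and the other basis set, in electronic energy in the gas phase, the change from B3LYP-D3(BJ)/def2-SVP to ωB97X-D/def2-TZVP//B3LYP-D3(BJ)/def2-SVP raises the barrier, counted from the separated molecules, by 8.7 kcal/mol. For the remaining level, in electronic energy in the gas phase, the change from B3LYP-D3(BJ)/def2-SVP to ωB97M-V/def2-TZVP//B3LYP-D3(BJ)/def2-SVP raises the barrier, counted from the separated molecules, by 6.9 kcal/mol.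

Now the barriers themselves, in the same order. The starting point is an 8.1 kcal/mol barrier in electronic energy above the separated molecules at B3LYP-D3(BJ)/def2-SVP in the gas phase. Then I note a 6.3 kcal/mol barrier in electronic energy above the separated molecules at PBE0-D3(BJ)/def2-SVP//B3LYP-D3(BJ)/def2-SVP in the gas phase. After that I have a 12.3 kcal/mol barrier in electronic energy above the separated molecules at ωB97X-D/def2-SVP//B3LYP-D3(BJ)/def2-SVP in the gas phase. The next entry is a 16.7 kcal/mol barrier in electronic energy above the separated molecules at ωB97X-D/def2-TZVP//B3LYP-D3(BJ)/def2-SVP in the gas phase. The calculation closes the row with a 15.0 kcal/mol barrier in electronic energy above the separated molecules at ωB97M-V/def2-TZVP//B3LYP-D3(BJ)/def2-SVP in the gas phase.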